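`[CH:8]#[N+:2][NH-:4].C[C:7](C1OCCO1)=[CH2:3]`

A ring of five reacting atoms at the saddle point, C8, N2, N4, C7 and C3, is where the bonds change in `[CH:8]#[N+:2][NH-:4].C[C:7](C1OCCO1)=[CH2:3]>>C[C@@:7]1(C2OCCO2)[NH:4][N:2]=[CH:8][CH2:3]1`. As drawn, from left to right, this step is a 1,3-dipolar cycloaddition of a nitrile imine to an alkene.

Reading the first molecule: C8 is a terminal carbon with one hydrogen and a triple bond to N2, and N2, with the positive formal charge, is bonded to N4, which has one hydrogen and the negative formal charge. In the second molecule, C3 is a methylene end with a double bond to C7, and C7 also carries a methyl group and a ring with two oxygens. C8-C3 forms at one end and N4-C7 forms at the other. C3-C7 drops to a single bond. C8-N2 is drawn triple on the left and double on the right. The drawn product has C7, N4, N2, C8 and C3 in a five-membered ring, with the methyl group and the oxygen ring both on C7.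

The saddle point and the minima on both sides were optimised at B3LYP-D3(BJ)/def2-SVP, and every other level in these notes is a single point on those geometries. How high is the saddle point above the two molecules? How much energy separates the two sides? And how far do those two numbers differ from one level to the next?

The level is B3LYP-D3(BJ)/def2-SVP in the gas phase, the energies are given in electronic energy and a barrier is counted from the separated molecules, unless something else is named. The calculation gives a barrier that comes to 3.8 kcal/mol in electronic energy above the separated molecules at B3LYP-D3(BJ)/def2-SVP in the gas phase. The step as a whole comes with a reaction energy of -66.6 kcal/mol in electronic energy between the separate, relaxed molecules of the two sides at B3LYP-D3(BJ)/def2-SVP in the gas phase.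

Now the other levels, taking the basis sets in turn. On those same geometries, the saddle point has a barrier that comes to 3.1 kcal/mol in electronic energy above the separated molecules at B3LYP-D3(BJ)/6-31G(d)//B3LYP-D3(BJ)/def2-SVP in the gas phase. For the two sides there is a reaction energy of -67.8 kcal/mol in electronic energy between the separate, relaxed molecules of the two sides at B3LYP-D3(BJ)/6-31G(d)//B3LYP-D3(BJ)/def2-SVP in the gas phase. As for the shift, from B3LYP-D3(BJ)/def2-SVP to B3LYP-D3(BJ)/6-31G(d)//B3LYP-D3(BJ)/def2-SVP the barrier, counted from the separated molecules, moves by 0.7 kcal/mol: the two values count as about the same; both barriers are in electronic energy in the gas phase.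

Next in line, on the same geometries, the saddle point carries a barrier that comes to 6.5 kcal/mol in electronic energy above the separated molecules at B3LYP-D3(BJ)/def2-TZVP//B3LYP-D3(BJ)/def2-SVP in the gas phase. The two sides come out with a reaction energy of -59.6 kcal/mol in electronic energy between the separate, relaxed molecules of the two sides at B3LYP-D3(BJ)/def2-TZVP//B3LYP-D3(BJ)/def2-SVP in the gas phase. For the shift, from B3LYP-D3(BJ)/def2-SVP to B3LYP-D3(BJ)/def2-TZVP//B3LYP-D3(BJ)/def2-SVP the barrier, counted from the separated molecules, rises by 2.7 kcal/mol; both barriers are in electronic energy in the gas phase.

On to a new name: on those geometries the saddle point has a barrier that comes to 5.0 kcal/mol in electronic energy above the separated molecules at M06-2X/6-31G(d)//B3LYP-D3(BJ)/def2-SVP in the gas phase. The step comes with a reaction energy of -76.0 kcal/mol in electronic energy between the separate, relaxed molecules of the two sides at M06-2X/6-31G(d)//B3LYP-D3(BJ)/def2-SVP in the gas phase. Its shift: from B3LYP-D3(BJ)/def2-SVP to M06-2X/6-31G(d)//B3LYP-D3(BJ)/def2-SVP the barrier, counted from the separated molecules, rises by 1.2 kcal/mol; both barriers are in electronic energy in the gas phase.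

Then the same name with the other basis set: on the same geometries the saddle point now has a barrier that comes to 8.5 kcal/mol in electronic energy above the separated molecules at M06-2X/def2-TZVP//B3LYP-D3(BJ)/def2-SVP in the gas phase. Between the two sides stands a reaction energy of -68.1 kcal/mol in electronic energy between the separate, relaxed molecules of the two sides at M06-2X/def2-TZVP//B3LYP-D3(BJ)/def2-SVP in the gas phase. In terms of the shift, from B3LYP-D3(BJ)/def2-SVP to M06-2X/def2-TZVP//B3LYP-D3(BJ)/def2-SVP the barrier, counted from the separated molecules, rises by 4.7 kcal/mol; both barriers are in electronic energy in the gas phase.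

Last one to note down: on those geometries the saddle point has a barrier that comes to 3.6 kcal/mol in electronic energy above the separated molecules at PBE0-D3(BJ)/def2-SVP//B3LYP-D3(BJ)/def2-SVP in the gas phase. The step comes with a reaction energy of -75.7 kcal/mol in electronic energy between the separate, relaxed molecules of the two sides at PBE0-D3(BJ)/def2-SVP//B3LYP-D3(BJ)/def2-SVP in the gas phase. And its shift: from B3LYP-D3(BJ)/def2-SVP to PBE0-D3(BJ)/def2-SVP//B3LYP-D3(BJ)/def2-SVP the barrier, counted from the separated molecules, moves by 0.2 kcal/mol: the two values count as about the same; both barriers are in electronic energy in the gas phase.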